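Start with the furan `CS[c:2]1[cH:7][cH:4][cH:6]o1` and put your finger on C2, the ring carbon that carries the methylthio group. Its neighbours in the ring are the ring oxygen and C7. On the other side of that oxygen sits C6, which bears a hydrogen, and C4 closes the five-membered ring between C6 and C7. Now the partner, `CC(=O)OC[CH:1]=[O:5]`: an aldehyde with its carbon C1 and its oxygen O5, and an acetoxymethyl group on C1.

What happens when the two meet? Here is the reaction as drawn: `CS[c:2]1o[cH:6][cH:4][cH:7]1.CC(=O)OC[CH:1]=[O:5]>>CS[C@:2]12O[C@H:6]([CH:4]=[CH:7]1)[C@H:1](COC(C)=O)[O:5]2`. Two bonds form, C6-C1 and C2-O5, and the reacting atoms make a ring of six atoms at the transition state. In the drawn product C4-C7 rises to a double bond, C6-C4 and C7-C2 each drop to a single bond, and C1-O5 drops to a single bond. What was the furan is now a bicyclic skeleton with the old ring oxygen as a bridge. C2 ends up bonded to its group, that oxygen, O5 and C7.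

What differs across the series? The group on C2, the very atom that takes up O5. You have four furans: the methylthio one above, the methoxy one `CO[c:2]1[cH:7][cH:4][cH:6]o1`, the bromo one `Br[c:2]1[cH:7][cH:4][cH:6]o1` and the chloro one `Cl[c:2]1[cH:7][cH:4][cH:6]o1`. Sort them by what is bonded to C2. The methoxy and methylthio groups reach the ring through an atom that carries a methyl group, oxygen in one and sulfur in the other. The bromo and chloro groups are single halogen atoms. C6, the other reacting end of the furan, carries its hydrogen in all four.

What would you guess from these drawings alone? The forecaster reasoned that positive character would build at C2 as the furan gave electrons to C1. It reasoned that whatever eased that charge should lower the barrier. The forecaster expected that the methoxy group would be the strongest donor and would give the lowest barrier. The forecaster thought that the methylthio group would donate more weakly and would come second. The two halogens were expected to withdraw inductively and to donate only weakly. The forecaster reasoned that bromine would be the less withdrawing halogen, so that it should tolerate the charge at C2 somewhat better. Chlorine should then give the highest barrier.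

Now to the calculation. For everything below, energies are given in electronic energy at ωB97M-V/def2-TZVP//B3LYP-D3(BJ)/def2-SVP in the gas phase and a barrier is counted from the separated molecules, unless something else is named. How high are the four climbs? The blind forecast that the barriers would rise in the order the methoxy member, the methylthio member, the bromo member and the chloro member holds as far as the calculation tells them apart: in rising order of the barrier in electronic energy above the separated molecules at ωB97M-V/def2-TZVP//B3LYP-D3(BJ)/def2-SVP in the gas phase: the methoxy member, 12.0 kcal/mol; the methylthio member, 17.9 kcal/mol; the chloro member, 21.0 kcal/mol, and the bromo member, 21.7 kcal/mol, about the same. Across the series that makes a range of 9.7 kcal/mol between the lowest and the highest value of the barrier in electronic energy above the separated molecules at ωB97M-V/def2-TZVP//B3LYP-D3(BJ)/def2-SVP in the gas phase in the series. Beside it stands a range of 10.6 kcal/mol between the lowest and the highest value of the barrier in electronic energy above the separated molecules at B3LYP-D3(BJ)/def2-SVP in the gas phase in the series.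

What about the far end of the path? For the methylthio product `CS[C@@]12C=C[C@@H](O1)[C@H](COC(C)=O)O2` you get a reaction energy for the methylthio member of -1.7 kcal/mol in electronic energy between the separate, relaxed molecules of the two sides at ωB97M-V/def2-TZVP//B3LYP-D3(BJ)/def2-SVP in the gas phase. The methoxy product `CO[C@]12C=C[C@H](O1)[C@@H](COC(C)=O)O2` comes with a reaction energy for the methoxy member of -8.5 kcal/mol in electronic energy between the separate, relaxed molecules of the two sides at ωB97M-V/def2-TZVP//B3LYP-D3(BJ)/def2-SVP in the gas phase. Turn to the bromo product `CC(=O)OC[C@H]1O[C@@]2(Br)C=C[C@@H]1O2`, and there stands a reaction energy for the bromo member of -2.7 kcal/mol in electronic energy between the separate, relaxed molecules of the two sides at ωB97M-V/def2-TZVP//B3LYP-D3(BJ)/def2-SVP in the gas phase. The chloro product `CC(=O)OC[C@H]1O[C@@]2(Cl)C=C[C@@H]1O2` has a reaction energy for the chloro member of -3.4 kcal/mol in electronic energy between the separate, relaxed molecules of the two sides at ωB97M-V/def2-TZVP//B3LYP-D3(BJ)/def2-SVP in the gas phase.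

Go back now to the transition states, and keep one convention in mind: the bond orders are of Wiberg's kind, in the IAO basis, at B3LYP-D3(BJ)/def2-SVP. In the calculation, the transition state is central in all four members. How long is the forming carbon-carbon bond there? In rising order of the length of C6-C1 at the transition state: the methylthio member, 1.77 Å; the methoxy member, 1.82 Å, and the bromo member, 1.85 Å, and the chloro member, 1.85 Å, about the same. And how far has C6-C1 come in bond order? In rising order of the share of its change in bond order that C6-C1 has made at the transition state: the bromo member, 64%, and the chloro member, 64%, and the methoxy member, 65%, about the same; the methylthio member, 72%. What about C2-O5? In rising order of the share of its change in bond order that C2-O5 has made at the transition state: the methoxy member, 25%; the methylthio member, 32%, and the bromo member, 35%, and the chloro member, 35%, about the same. Take two members on their own. At the transition state of the methoxy member, C2-O5 is less advanced than C6-C1. At the transition state of the chloro member, C6-C1 is further along than C2-O5.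

Now the length of the other new bond. In rising order of the length of C2-O5 at the transition state: the bromo member, 2.06 Å, and the chloro member, 2.06 Å, about the same; the methylthio member, 2.14 Å; the methoxy member, 2.20 Å. Does the C2-O5 distance at the transition state go along with the barrier? Among the four members, in every pair that differs in both, the lower barrier in electronic energy above the separated molecules at ωB97M-V/def2-TZVP//B3LYP-D3(BJ)/def2-SVP in the gas phase goes with the longer C2-O5 distance at the transition state.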